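The ring where the bonds change holds five atoms at the saddle point of `Fc1ccccc1[C:3]#[N+:4][O-:9].COC[C:6]#[CH:5]>>COC[c:6]1[c:3](-c2ccccc2F)[n:4][o:9][cH:5]1`: C3, N4, O9, C5 and C6. Three of them come from `Fc1ccccc1[C:3]#[N+:4][O-:9]`, where C3 carries the fluorinated benzene ring, N4 carries the formal positive charge and O9 carries the formal negative one. The other two come from `COC[C:6]#[CH:5]`, where C6 carries the methoxymethyl group and C5 carries a hydrogen.

The step drawn here, read from left to right, is a 1,3-dipolar cycloaddition of a nitrile oxide to an alkyne.

We can read two new bonds off the drawing, C3-C6 and O9-C5. In the product, C3, N4, O9, C5 and C6 make up a five-membered ring with no formal charges left. The fluorinated benzene ring stands on C3, beside C6 with its methoxymethyl group, and C5 keeps its hydrogen.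

We take the saddle point and the minima on both sides as they were optimised at B3LYP-D3(BJ)/def2-SVP, in the gas phase. Every other level we look at is a single point on those structures. So what is open? How high does the saddle point stand above the two separated reactants? How much energy does the step release from end to end? And how far do those numbers differ from one level to another?

Barriers are counted from the separated molecules; unless something else is named they are given in electronic energy, in the gas phase, at B3LYP-D3(BJ)/def2-SVP. For the climb to the saddle point, the calculation gives an 8.3 kcal/mol barrier in electronic energy above the separated molecules at B3LYP-D3(BJ)/def2-SVP in the gas phase. Across the whole step, we write down a reaction energy in electronic energy between the separate, relaxed molecules of the two sides at B3LYP-D3(BJ)/def2-SVP in the gas phase that comes to -81.8 kcal/mol.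

Next on the board is a second level. Its single points yield a 17.1 kcal/mol barrier in electronic energy above the separated molecules at B3LYP/def2-SVP//B3LYP-D3(BJ)/def2-SVP in the gas phase. For the step as a whole, we now have a reaction energy in electronic energy between the separate, relaxed molecules of the two sides at B3LYP/def2-SVP//B3LYP-D3(BJ)/def2-SVP in the gas phase that comes to -73.6 kcal/mol. What does the dispersion term do to the barrier? At B3LYP-D3(BJ)/def2-SVP, in electronic energy, the D3(BJ) dispersion term lowers the barrier, counted from the separated molecules, by 8.8 kcal/mol.

One more level remains on our list. Here the climb to the saddle point stands as an 11.9 kcal/mol barrier in electronic energy above the separated molecules at M06-2X/6-31G(d)//B3LYP-D3(BJ)/def2-SVP in the gas phase. Over the whole step, we find a reaction energy in electronic energy between the separate, relaxed molecules of the two sides at M06-2X/6-31G(d)//B3LYP-D3(BJ)/def2-SVP in the gas phase that comes to -89.2 kcal/mol. How far does that barrier lie from the one at the level of our geometries? Set against B3LYP-D3(BJ)/def2-SVP, M06-2X/6-31G(d)//B3LYP-D3(BJ)/def2-SVP raises the barrier, counted from the separated molecules, by 3.6 kcal/mol, both in electronic energy in the gas phase. Outside that comparison, ωB97M-V/def2-TZVP, which benchmarks usually find more accurate, gives this step a reaction energy of -84.8 kcal/mol on the same geometries. ωB97M-V/def2-TZVP also gives this step a barrier of 13.4 kcal/mol, though it may overshoot there.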